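`[Au+:5]<-1(<-[C:4](#[C:1]1c1cc(cc(-c2[nH]nnc2)c1[NH2:3])Cl)C)<-[P:2](c1ccccc1-c1c(OC)cccc1OC)(C1CCCCC1)C1CCCCC1`

The groups next to the metal come first: Au5 holds a phosphine through P2 and an alkyne side-on through C1 and C4, as you read in `[Au+:5]<-1(<-[C:4](#[C:1]1c1cc(cc(-c2[nH]nnc2)c1[NH2:3])Cl)C)<-[P:2](c1ccccc1-c1c(OC)cccc1OC)(C1CCCCC1)C1CCCCC1>>[Au:5](<-[P:2](C1CCCCC1)(c1ccccc1-c1c(OC)cccc1OC)C1CCCCC1)[C:1]1=[C:4](C)[NH2+:3]c2c1cc(cc2-c1cnn[nH]1)Cl`. The ligands of Au5 at the start include a dimethoxybiphenylyl dicyclohexylphosphine. C1 carries a benzene ring, and the ring carbon beside the one bonded to C1 holds the amine N3, with a triazole on the next carbon and a chlorine elsewhere on the ring, while C4 carries a methyl group. What happens to this alkyne? The step is the closure of a five-membered ring by a neighbouring heteroatom on a gold-bound alkyne. In the drawing C4-N3 forms, and Au5-C4 breaks. Both geometries and energies rest on the neural network potential OrbMol v2. The whole is a cation with one charge, treated without a counterion.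

The forecaster saw the structures, the type of step, the method and a remark on the start, and no number. The forecaster took the electron-rich phosphine to stay on Au5 throughout, leaving the gold a moderate acid and the alkyne only moderately activated, with the biaryl wall away from the closing face and of little consequence for the barrier. It judged the main cost to lie in the endo closure: N3 had to reach C4 across the far side of the alkyne, anti to the metal, and the short tether forced the aryl-alkyne angle to bend strongly. It reasoned that N3 was a weak nucleophile, its lone pair shared with the ring and further drained by the chlorine and the triazole, and that a hydrogen bond from the amine to the triazole might steady the start and be partly lost on the way, though it mistook the direction of such a bond, which in the drawn tautomer would run from the triazole N-H to the amine. In favour of closure, the forecaster judged that C4 carried the methyl group and became the more cation-like alkyne carbon as the metal slipped toward C1. It reasoned, however, that the gas phase gave the developing ammonium charge no support from outside and, mistakenly, that this charge only partly offset the cation already present, when it is the same positive charge, passing formally from gold to nitrogen. The forecaster therefore settled on a moderate barrier and a saddle fairly central to slightly late, with Au5 already slipped largely onto C1.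

How far apart do C4 and N3 stand in the calculation? C4-N3 is 2.25 Å in the transition state and 1.52 Å in the product form. The forecast of 2.00 Å for C4-N3 in the transition structure lay 0.25 Å too short. And what becomes of the gold's hold on C4? At the transition state Au5-C4 measures 2.79 Å; it is 2.30 Å in the reactant form and 3.07 Å in the product form. The guess for Au5-C4 in the transition state, 2.70 Å, proved 0.09 Å too short. Where does the metal go instead? Au5-C1 moves from 2.29 Å through 2.10 Å at the transition state to 2.06 Å. The angle Au5-C1-C4 passes from 75° in the reactant form to 110° at the saddle and to 129° in the product form. C1-C4 reads 1.26 Å in the transition structure, against 1.22 Å in the reactant form and 1.33 Å in the product form. What about the phosphine? Au5-P2 stands at 2.30 Å at the saddle, against 2.31 Å in the reactant form and 2.31 Å in the product form. The angle P2-Au5-C1 goes from 173° at the saddle point to 177° in the product form.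

Turn now to the energies. OrbMol v2 was fitted to ωB97M-V/def2-TZVPD; a small network taught at this level on like steps corrected the electronic energies. Zero-point energy is left out of the electronic energies. Barriers count from the first minimum, in gas-phase electronic energy. The path crosses a saddle point 17.6 kcal/mol above the start. The barrier is that of one starting conformer. The end lies at -0.9 kcal/mol against the start, which counts as level. The forecast of 17.0 kcal/mol for the barrier proved 0.6 kcal/mol too low. Only this step of the cycle was computed.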